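`CC(C)C[C:4]1=[CH:1][C@@H:7](C)[S:9](=O)(=O)[CH2:5]1`

An isobutyl group sits on C4 and a methyl group on C7, the two ring carbons that carry carbon substituents in the labelled reaction `CC(C)C[C:4]1=[CH:1][C@@H:7](C)[S:9](=O)(=O)[CH2:5]1>>CC(C)C[C:4](/[CH:1]=[CH:7]\C)=[CH2:5].O=[S:9]=O`. The left-hand structure is a five-membered ring of S9, C5, C4, C1 and C7. S9 is a sulfone sulfur: it bears two oxygen atoms and is bonded to two ring carbons, C5 and C7. C5 is a methylene group between S9 and C4, while C7 is a stereocentre carrying one hydrogen, the methyl group, S9 and C1. The one carbon-carbon double bond of the ring joins C4 and C1, so the isobutyl group stands on an alkene carbon and C1 holds a single hydrogen. Each carbon attached to sulfur is therefore allylic: C5 stands next to C4, and C7 next to C1.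

On the right stand two molecules, the open-chain diene `[CH2:5]=[C:4](/[CH:1]=[CH:7]\C)CC(C)C` and sulfur dioxide `O=[S:9]=O`. Comparing the two sides, C7-S9 breaks and C5-S9 breaks, so two bonds break and none forms. Counting neighbours, S9 has four in the sulfone and two in the small product, and both oxygen atoms stay on it. The carbon chain C5, C4, C1, C7 reorganises: C7-C1 rises to a double bond, C4-C5 rises to a double bond, and C1-C4 drops to a single bond. C5 ends as a terminal methylene group and C7 as an alkene carbon carrying the methyl group. The C7-C1 double bond is drawn Z, with the methyl group and C4 on the same side. The isobutyl group stays on C4, now an inner carbon of the diene. Sulfur and its two oxygen atoms are all that leaves the carbon framework.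

Each number in a solvent rests on single points at the gas-phase geometries, in electronic energy at B3LYP-D3(BJ)/def2-SVP, and is set against the gas phase; the barrier is counted from the minimum at the reactant end of the path; up to 0.5 kcal/mol counts as about the same. The calculation gives this loss of sulfur dioxide a barrier of 23.6 kcal/mol in the gas phase. The conductor-like model raises the barrier by 1.4 kcal/mol in acetonitrile and raises it by 0.9 kcal/mol in toluene. SMD raises the barrier by 1.3 kcal/mol in acetonitrile and raises it by 0.7 kcal/mol in toluene. For each solvent the two continuum models, the conductor-like one and SMD, give barriers within 0.5 kcal/mol of each other. The charges are IAO charges. The labelled atoms are the carbons C1, C4, C5 and C7 and the sulfur S9; at them C7-S9 and C5-S9 break, C7-C1 and C4-C5 rise to double bonds, and C1-C4 drops to a single bond. Signs aside, the labelled atoms bear 0.67 e less charge at the transition state than at the reactant end of the path. Of every 100 steps computed alike whose labelled atoms bear over 0.10 e less charge, signs aside, at the transition state, acetonitrile in the conductor-like model lowers the barrier in 31, leaves it about the same in 36 and raises it in 33: this step is one of the 33 with the higher barrier; in SMD acetonitrile raises this step's barrier. On the same geometries the more reliable ωB97M-V/def2-TZVP gives this step a gas-phase barrier of 39.0 kcal/mol.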